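Which bonds have to be made and broken in `C[N+:9](C)([C@@H:7](c1ccccc1Cl)[CH:3]=[CH2:4])[O-:2]>>C[N:9](C)[O:2][CH2:4]/[CH:3]=[CH:7]/c1ccccc1Cl`? The step drawn here, read from left to right, is a [2,3]-Meisenheimer rearrangement of an allylic amine oxide. C4-O2 is the bond to be made, and C7-N9 is the bond to be broken. Two further bonds change their order, and we will come to those in a moment.

Take the reactant on the left. Its centre is N9, which carries a formal positive charge and four substituents: two methyl groups, the oxygen O2 and the carbon C7. O2 carries the formal negative charge and is bonded to N9 alone. The two charges sit on neighbouring atoms, and the molecule as a whole is neutral. What sits on C7? You find four different substituents: N9, a hydrogen, an aromatic ring and C3. C7 is a stereocentre, drawn with one definite configuration. The aromatic ring is a benzene ring with a chlorine on the carbon next to the one bonded to C7. C3 bears one hydrogen and is doubly bonded to C4, a methylene end.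

Where does the oxygen end up? On C4. Trace the chain of atoms O2, N9, C7, C3, C4, and you see that its two ends are the atoms that become bonded. C7-N9 breaks and C4-O2 forms in the same step. C4-C3 drops to a single bond, and C3-C7 rises to a double bond. None of the bonds to the methyl groups or within the aromatic ring changes.

What is new in the product? It carries no formal charges. The oxygen now links N9 to the methylene carbon C4, and C7 is a doubly bonded carbon bearing the aromatic ring and one hydrogen, with the double bond drawn trans and no stereocentre left at C7. B3LYP-D3(BJ)/def2-SVP for energies, geometries and harmonic frequencies alike, an ideal gas at 298.15 K and 1 atm; in this class one molecule passes through the saddle point, and barriers count from the reactant at its lowest located minimum. From electronic to Gibbs free energy a barrier adds three changes: zero-point energy, thermal enthalpy, and entropy times minus the temperature. The barrier goes from 7.0 kcal/mol in electronic energy to 6.8 kcal/mol in free energy: by -0.2 kcal/mol. 33 reactions counted for the class: a median correction of -0.9 kcal/mol, four in five between -1.8 kcal/mol and -0.3 kcal/mol; here it lies over that range. For a further reaction of the class: its electronic barrier less 0.9 kcal/mol, margin 0.9 kcal/mol: enough in at least four of five counted reactions. What the median correction gives here, 6.1 kcal/mol, misses the computed 6.8 kcal/mol by 0.7 kcal/mol: inside the margin; the margin is the longer of that range's two sides from the median, so a reaction beyond the end nearer the median can still lie inside it. With the geometries unchanged, a better level, ωB97M-V/def2-TZVP, gives this step an electronic barrier of 15.9 kcal/mol.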